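A: The forecaster saw the two structures, the bond that forms, the level, the medium and the question. It saw no number of the calculation: no energy, no distance, no bond order. The step runs `Fc1cccc(-c2cnc[c:9]([N:1]=[N+:5]=[N-:6])[n:4]2)c1>>Fc1cccc(-c2cnc[c:9]3[n:1][n:5][n:6][n:4]23)c1`.

B: Give it its name, then we read it.

A: As drawn, from left to right, this step is an azide-tetrazole ring closure.

B: Where does the azide sit?

A: On C9, through N1. The chain runs N1, N5, N6, and N6 is its free end. C9 belongs to a six-membered ring with two nitrogens. N4 is one of them, and it is bonded to C9. The fluorophenyl group stands on the ring carbon on the other side of N4.

B: And what has to happen?

A: N4-N6 forms, and no bond breaks. The drawn product has a five-membered ring of four nitrogens and one carbon, fused to the six-membered ring.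

B: What did the forecaster make of the height of the climb?

A: The forecaster reasoned that N4 would act as the nucleophilic partner. It reasoned that the electron-poor ring would weaken N4 in that role and would raise the barrier. It thought that conjugation of N1 with the ring would stabilize the open form. The fluorophenyl group was thought to be too remote to matter, but it was a mistake to call it remote: it stands on a ring carbon bonded directly to N4.

B: And the look of the saddle point?

A: The forecaster expected a central transition state. It reasoned that the azide would have to bend strongly and that the new ring would be partly formed before the energy could fall. N4-N6 should stand inside van der Waals contact at that point, and it should still be clearly longer than the finished bond.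

B: Now the calculation. How high is the climb?

A: Unless something else is named, barriers are counted from the reactant at its lowest located minimum and given in electronic energy, in the gas phase, at ωB97M-V/def2-TZVP//B3LYP-D3(BJ)/def2-SVP. In the calculation, one set of structures, the saddle point and the minima on both sides as optimised at B3LYP-D3(BJ)/def2-SVP, gives a barrier in electronic energy above the reactant at its lowest located minimum in the gas phase of 21.7 kcal/mol at B3LYP-D3(BJ)/def2-SVP, 19.3 kcal/mol at B3LYP/6-31G(d), 24.1 kcal/mol at M06-2X/def2-TZVP, 20.5 kcal/mol at PBE0-D3(BJ)/def2-TZVP and 20.9 kcal/mol at ωB97M-V/def2-TZVP. The blind forecast of 22.0 kcal/mol for the barrier in electronic energy above the reactant at its lowest located minimum at ωB97M-V/def2-TZVP//B3LYP-D3(BJ)/def2-SVP in the gas phase turned out 1.1 kcal/mol too high, which counts as a hit.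

B: What does a continuum do to that barrier?

A: Going from the gas phase to the SMD (solvation model based on density) continuum model of acetonitrile at B3LYP-D3(BJ)/def2-SVP, in electronic energy, lowers the barrier, counted from the reactant at its lowest located minimum, by 1.7 kcal/mol. Alongside it, going from the gas phase to a conductor-like polarizable continuum model of acetonitrile at B3LYP-D3(BJ)/def2-SVP, in electronic energy, moves the barrier, counted from the reactant at its lowest located minimum, by 0.8 kcal/mol: the two values count as about the same.

B: How do the two ends of the path compare?

A: Between them the calculation places a -1.3 kcal/mol reaction energy at ωB97M-V/def2-TZVP//B3LYP-D3(BJ)/def2-SVP in the gas phase, in electronic energy, between the reactant and the product, each at its lowest located minimum.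

B: Describe the saddle point.

A: The optimised structure has a single imaginary frequency of 304i cm-1, and the path runs in one stage. For the forming bond, the saddle point has an N4-N6 distance of 1.94 Å at the transition state. The forecast of 1.90 Å for N4-N6 turned out 0.04 Å too short, which counts as a hit.

B: And in the closed ring?

A: There the structure has an N4-N6 distance of 1.35 Å at the product end of the path.

B: What do the electrons do on the way?

A: The bond orders are of Wiberg's kind, in the IAO basis and the charges are IAO charges, at B3LYP-D3(BJ)/def2-SVP. The ring nitrogen carries -0.31 e on N4 at the reactant end of the path and -0.16 e on N4 at the transition state. The free end of the azide carries -0.12 e on N6 at the reactant end of the path and -0.08 e on N6 at the transition state. The saddle point itself has an N4-N6 bond order of 0.50, a C9-N1 bond order of 1.21 and an N5-N6 bond order of 2.05. N4-N6 has made 40% of its change in bond order.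

B: Where on the path does that put the saddle point?

A: The blind forecast that the transition state would be central holds: the transition state is central.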